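`FC(F)(F)C(F)(F)[CH:5]=[CH2:2].CC(C)[C:7](=[O:6])[O:4][OH:8]>>FC(F)(F)C(F)(F)[C@@H:5]1[CH2:2][O:8]1.CC(C)[C:7]([OH:6])=[O:4]`

`FC(F)(F)C(F)(F)[CH:5]=[CH2:2].N#Cc1cccc([C:7](=[O:6])[O:4][OH:8])c1>>FC(F)(F)C(F)(F)[C@H:5]1[CH2:2][O:8]1.N#Cc1cccc([C:7]([OH:6])=[O:4])c1`

One class holds both reactions shown: taken from left to right as drawn, either one is an epoxidation of an alkene by a peracid (the Prilezhaev reaction).

The group on C7 is what changes from one reaction to the other: an isopropyl group in the isopropyl member, a 3-cyanophenyl group in the 3-cyanophenyl member. In both members the left-hand side holds two molecules. One is the alkene, with a C2-C5 double bond and a pentafluoroethyl group on C5. The other is the peracid, with the chain C7, O4, O8, H8 and the carbonyl oxygen O6 on C7. The right-hand side holds an epoxide, a three-membered ring of C2, C5 and O8, and a carboxylic acid. Three bonds stand on the right that are absent on the left: C2-O8, C5-O8 and H8-O6. Two are gone: O8-H8 and O8-O4. C2-C5 drops to a single bond. In the acid, O4-C7 rises to a double bond and C7-O6 drops to a single bond, so O4 is the carbonyl oxygen on the right and O6 carries the former H8. The changed group sits directly on C7, an atom whose bonds change, on both sides: in the peracid on the left, in the carboxylic acid on the right. It is joined to C7 through the central carbon of the isopropyl group or through a ring carbon of the 3-cyanophenyl group. The cyano group stands further off, with one ring carbon between its own ring carbon and the ring carbon on C7.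

Lower means more negative or less positive, and a lower member is named only where the two differ by more than 1.0 kcal/mol; for both members the reaction energy is taken between the separate, relaxed molecules of the two sides, right-hand side less left-hand side; the structures of reactants and products were optimised once, in the gas phase, and both media use them; what is compared throughout is the electronic reaction energy at B3LYP-D3(BJ)/def2-SVP.

For the reaction energy in the gas phase the calculation returns -46.1 kcal/mol for the isopropyl member and -48.0 kcal/mol for the 3-cyanophenyl member; the 3-cyanophenyl member's reaction energy is the lower of the two, by 1.9 kcal/mol.

In a conductor-like polarizable continuum model of toluene, -47.4 kcal/mol is computed as the reaction energy of the isopropyl member, -49.4 kcal/mol as that of the 3-cyanophenyl member; the difference comes to 2.0 kcal/mol, and the lower value belongs to the 3-cyanophenyl member.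

On paper, the 3-cyanophenyl member's reaction forwards and the isopropyl member's backwards add up to an exchange, whose energy is the 3-cyanophenyl member's reaction energy less the isopropyl member's.

Putting the conductor-like model of toluene in place of the gas phase shifts the isopropyl member's reaction energy by -1.3 kcal/mol and the 3-cyanophenyl member's by -1.4 kcal/mol; with its sign, the difference is -1.9 kcal/mol before and -2.0 kcal/mol after the change, 0.1 kcal/mol apart.

The count for this class covers 570 pairs built from 412 reactions: a reaction energy shifts by 1.5 kcal/mol in the median, a difference by 0.2 kcal/mol (sizes only); eight in ten differences change by 0.5 kcal/mol at most; a lower member can be named in the gas phase in 314 pairs: in the conductor-like model of toluene the same member is lower in 302, the other in none, and the call is too close in 12; this pair was itself counted.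

In the case of one more pair from this class, take the difference as it stands in the gas phase and use that value in the conductor-like model of toluene: eight pairs out of ten stay within 0.5 kcal/mol; the lower member stays the lower in 302 of 314 pairs that can be ranked; the 0.2 kcal/mol of a difference compares with 1.5 kcal/mol for a reaction energy on its own: at least double; the counts compare one setting with the other and give no verdict on the continuum model.

In this pair the difference changes by 0.1 kcal/mol, within the rule's 0.5 kcal/mol; the ranking is the same both times: the 3-cyanophenyl member lies lower in the gas phase and in the conductor-like model of toluene.

How often such an estimate holds was counted on some computed cases of the class; for further cases it may hold less often.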